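Question: for the ring opening `[H]/N=[C:4]1/OCC/[C:7]1=[N:9]/[H]>>[H]/N=[CH:4]/OCC[C:7]#[N:9]`, what would one forecast from the structures alone for the barrier, for the two bonds to H9 at the saddle point and for the position of the saddle point, and what does the calculation give?

The forecaster reasoned that the four reacting atoms would make a tight four-centre arrangement with all the changing bonds partial at once. It reasoned that the hydrogen would have to bridge two atoms set at an acute angle, and that the overlap at the bridging hydrogen would be poor. The forecaster thought that the carbon-carbon bond to be given up was a full single bond between two trigonal carbons. From this large reorganisation it expected the barrier to be pushed up. The forecaster argued that the hydrogen should sit between N9 and C4, closer to the nitrogen that it leaves, because it judged carbon to be the weaker acceptor. With the hydrogen pictured at about the middle of its transfer and the carbon-carbon bond partly broken, the forecaster concluded that the transition state would be central.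

Now the structures as drawn. The reactant `[H]/N=[C:4]1/OCC/[C:7]1=[N:9]/[H]` is a five-membered ring with one oxygen, in which the neighbouring ring carbons C4 and C7 each carry an exocyclic imine group; H9 stands on N9. In the product `[H]/N=[CH:4]/OCC[C:7]#[N:9]` the ring is open. C4-C7 breaks, N9-H9 breaks and C4-H9 forms, and C7 and N9 are drawn as a cyano group. The reacting atoms C4, C7, N9 and H9 form a ring of four atoms at the saddle point.

The geometry comes next. The calculation gives a C4-C7 distance of 1.51 Å in the reactant as the data set optimised it and an N9-H9 distance of 1.02 Å. At the saddle point it gives C4-C7 at 2.09 Å and N9-H9 at 1.33 Å and C4-H9 at 1.57 Å at the transition state. The bond that forms ends as a C4-H9 distance of 1.09 Å in the product as the data set optimised it. The saddle point has a single imaginary frequency of 2228i cm-1.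

For the electronic side of the picture, the bond orders are of Wiberg's kind, in the IAO basis and the charges are IAO charges, at B3LYP-D3(BJ)/def2-SVP on the data set's geometries. The calculation gives C4-C7 with a bond order of 0.26 at the transition state, N9-H9 with a bond order of 0.26 and C4-H9 with a bond order of 0.18. The bond between the carbon and the nitrogen of the coming cyano group appears as C7-N9 with a bond order of 2.17. On how far each has changed: C4-C7 has made 73% of its change in bond order, and N9-H9 has made 71% of its change in bond order. For the new bond, C4-H9 has made 20% of its change in bond order. On the average, the three forming and breaking bonds have made 55% of their change in bond order on average. The hydrogen itself is found as H9 with a charge of 0.23 e in the reactant as the data set optimised it and as H9 with a charge of 0.37 e at the transition state. The carbon that receives it is found as C4 with a charge of 0.30 e in the reactant as the data set optimised it and as C4 with a charge of 0.08 e at the transition state.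

The question of height remains, and on the convention: what follows is electronic energy at ωB97X-D3/def2-TZVP in the gas phase wherever nothing else is named, with each barrier counted from the reactant as the data set optimised it. The data set of Grambow, Pattanaik and Green gives the geometries and the energies at ωB97X-D3/def2-TZVP; ours, on these geometries, are the bond orders, the charges and any energy named at B3LYP-D3(BJ)/def2-SVP; for the saddle point the set checked that the motion of the imaginary mode fits the bonds that change, and it reports no path followed down from it. The data set lists this step in the opposite direction: the side told here as the reactant is the one that it lists as the product, and the barrier told here is counted from the data set's own energies of the saddle point and of that side. The calculation gives a barrier of 100.0 kcal/mol in electronic energy at ωB97X-D3/def2-TZVP in the gas phase (above the reactant as the data set optimised it). For the two sides it gives a reaction energy in electronic energy at ωB97X-D3/def2-TZVP in the gas phase (between the two sides as the data set optimised them) that comes to 0.5 kcal/mol. For the back reaction it gives a 99.5 kcal/mol reverse barrier in electronic energy at ωB97X-D3/def2-TZVP in the gas phase (above the product as the data set optimised it).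

The verdicts, item by item. On the barrier: the blind forecast of 45.0 kcal/mol for the barrier in electronic energy at ωB97X-D3/def2-TZVP in the gas phase (above the reactant as the data set optimised it) lies 55.0 kcal/mol under the calculated value. On the bond that H9 leaves: the blind forecast of 1.25 Å for N9-H9 at the transition state is 0.08 Å shorter than the calculated value and counts as a hit. On the bond that H9 makes: the forecast of 1.48 Å for C4-H9 is 0.09 Å shorter than the calculated value and counts as a hit. On the position of the saddle point: the blind forecast that the transition state would be central holds: the saddle point is central.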